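Faced with `O=C1C(OCc2ccccc2)=C(O)O[C@H]1[C@@H](O)C[OH:1].Cn1cc[n+:8]([C:5](C)=O)c1.CC(=O)[O-:2]>>C[C:5](=O)[O:1]C[C@H](O)[C@@H]1OC(O)=C(OCc2ccccc2)C1=O.CC(=O)[OH:2].Cn1cc[n:8]c1`, the forecaster thought first of a very strong acylating agent. The forecaster was shown the drawings, the bonds that change, the method and the questions, and no number. What happens here is an acyl transfer from an acyl imidazolium ion to an alcohol, with a carboxylate taking the proton.

In the drawn reactants O1 is the oxygen of the primary hydroxyl group on the side chain and carries H1. C5 is the acetyl carbon bonded to N8 of the ring, N8 bears the positive charge as drawn, and O2 is the acetate oxygen with the negative charge. O1-C5 and H1-O2 form, and C5-N8 and O1-H1 break.

What has to be known about the acetyl group? The forecaster reasoned that its carbonyl carbon should be highly electrophilic and that the leaving group should depart as a neutral ring. The forecaster pictured O1 attacking C5 with the acetate removing H1 as a general base. And what must be paid for that attack? In the gas phase the forecaster expected a tightly bound ion pair, with the acetate held to the cation by electrostatic attraction. The forecaster reasoned that part of this binding would have to be given up, so that the barrier should not vanish. What might offset that cost? The forecaster argued that proton transfer to the acetate should build alkoxide character on O1 just where it would be needed. The forecaster judged the primary oxygen to be unhindered. From that balance the forecaster inferred a figure for the barrier.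

And the geometry of the saddle point? The forecaster reasoned that so good a leaving group should leave C5-N8 clearly stretched. With a step expected to run downhill, the attack should be somewhat early, and O1-C5 should stay long beside a finished ester single bond.

What can test all this? The source of both geometries and energies is OrbMol v2, a neural network potential. The potential approximates ωB97M-V/def2-TZVPD. Each electronic energy carries a correction from a small network trained on like steps at the potential's target DFT level. Values are gas-phase electronic energy, counted from the minimum on the reactant side; in that minimum the molecules lie together as a single complex.

How far apart in energy do the two sides lie? The step has a reaction energy of -12.6 kcal/mol from one end of the path to the other, the products lying together as one complex. And how high is the barrier itself? The calculation finds a 16.0 kcal/mol barrier. The blind guess of 13.0 kcal/mol for the barrier lay 3.0 kcal/mol too low. The start is one located arrangement of the partners, in one conformer, which need not be the lowest.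

Which distance tests the leaving group? The optimised structure shows C5-N8 measuring 1.45 Å at the path's start. Next comes a C5-N8 distance of 1.52 Å at the transition state, and the guess of 1.65 Å for C5-N8 came out 0.13 Å too long.

What of the proton H1, between O1 and O2? The calculation places an O1-H1 distance of 1.20 Å at the saddle point beside H1-O2 measuring 1.22 Å in the transition structure. For reference there stand an O1-H1 distance of 0.99 Å at the path's reactant end and an H1-O2 distance of 0.99 Å at the path's end.

How much bonding do these contacts carry? GFN2-xTB provided the Wiberg bond orders. The proton's two bonds show an O1-H1 bond order of 0.42 in the transition state and an H1-O2 bond order of 0.42. The acetyl carbon has a C5-N8 bond order of 0.81 beside an O1-C5 bond order of 0.40.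

What has to be known about the new ester link? The calculation reports an O1-C5 distance of 1.33 Å at the path's end. Against that stands an O1-C5 distance of 1.86 Å at the transition state; the forecast of 1.80 Å for O1-C5 ended up 0.06 Å too short. Zero-point energy is not part of the electronic energies, and a hydrogen moves in this step. A hydrogen bond that is not drawn joins a hydroxyl hydrogen that stays on its atom to an oxygen (two bonds from O2) at all three points. The drawing leaves out a hydrogen bond from the former H1 to a carbonyl oxygen (one bond from C5), present at the end. The path ends with the imidazole off the carbon, and a shallow adduct in between cannot be ruled out at the reference level.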